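`C[N@+:9](c1ccco1)([CH2:6][C:2]#[CH:8])[O-:5]>>C[N:9](c1ccco1)[O:5][CH:8]=[C:2]=[CH2:6]`

`COc1ccc([N@@+:9](C)([CH2:6][C:2]#[CH:8])[O-:5])cc1>>COc1ccc([N:9](C)[O:5][CH:8]=[C:2]=[CH2:6])cc1`

Read from left to right, both reactions drawn here are of one class: each is a [2,3] shift of propargylamine N-oxides to O-allenyl hydroxylamines.

One group separates the two reactants: the ring on N9, a 2-furyl group in the 2-furyl member and a 4-methoxyphenyl group in the 4-methoxyphenyl member. The 2-furyl group is a five-membered ring with one oxygen atom, joined through the carbon beside that oxygen. The 4-methoxyphenyl group is a six-membered carbon ring with a methoxy group opposite the point of attachment. All else in the reactants is shared. Each is a tertiary amine oxide: N9 carries a methyl group, the ring group, the oxide oxygen O5 and the methylene carbon C6, with a formal positive charge on N9 and a formal negative charge on O5. C6 is bonded to C2, which is triple-bonded to the terminal carbon C8. In each reaction the new bond C8-O5 forms and C6-N9 breaks. C2-C6, single in the reactant, is double in the product; C8-C2, triple in the reactant, is double in the product. The varied group stands directly on N9, an atom that loses a bond. Each product is an O-allenyl hydroxylamine: C8, C2 and C6 make up the allene on O5, and neutral N9 carries the methyl group, the ring group and O5.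

The geometries come from the gas phase for both media; a gap is called only where it is larger than 1.0 kcal/mol; the two barriers have the same kind of zero: the reactant at its lowest located minimum; the kind of energy and the level stay the same throughout: electronic energy, at B3LYP-D3(BJ)/def2-SVP.

In the gas phase, the 2-furyl member has a barrier of 10.8 kcal/mol and the 4-methoxyphenyl member one of 13.1 kcal/mol; the 2-furyl member's is the lower by 2.3 kcal/mol.

The barriers in a conductor-like polarizable continuum model of acetonitrile are 13.5 kcal/mol for the 2-furyl member and 15.5 kcal/mol for the 4-methoxyphenyl member; between the two lies a gap of 2.0 kcal/mol, the 2-furyl member being the lower.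

Set against the gas phase, the conductor-like model of acetonitrile moves the 2-furyl member's barrier by +2.7 kcal/mol and the 4-methoxyphenyl member's by +2.4 kcal/mol; the 4-methoxyphenyl member's barrier less the 2-furyl member's makes a gap of +2.3 kcal/mol before the change and of +2.0 kcal/mol after, a move of 0.3 kcal/mol.

Among 46 counted pairs that 36 reactions of the class form, a gap moves by 0.4 kcal/mol in the median where a barrier moves by 2.7 kcal/mol (sizes alone), and by 0.7 kcal/mol or less in eight pairs of ten; 18 of the pairs have a gap that is called in the gas phase: in the conductor-like model of acetonitrile the order is kept in 14 of these, turned round in none and too close to call in 4; this pair is among those counted.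

For a further pair of this class, the estimate of the gap in the conductor-like model of acetonitrile is the gap in the gas phase, to within 0.7 kcal/mol in eight cases of ten; a single barrier is another matter: its median move, 2.7 kcal/mol, is at least twice the gap's, 0.4 kcal/mol; how true the continuum model is lies outside these numbers.

Worked on this pair: a move of 0.3 kcal/mol, within the allowance of 0.7 kcal/mol; the pair's order holds: the 2-furyl member has the lower barrier in the gas phase and in the conductor-like model of acetonitrile.

How often such an estimate holds was counted on some computed cases of the class; for further cases it may hold less often.

Outside that comparison, on the same geometries, the more reliable ωB97M-V/def2-TZVP gives gas-phase barriers of 21.1 kcal/mol for the 2-furyl member and 23.5 kcal/mol for the 4-methoxyphenyl member.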